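`CO[C:6](=O)[C@:8]1(C)[CH:7]=[CH:4][CH:3]=[C:1]1OC`

What does exchanging the methoxy group on C1 for a cyclopropyl group do to the barrier of the shift `CO[C:6](=O)[C@:8]1(C)[CH:7]=[CH:4][CH:3]=[C:1]1OC>>CO[C:6](=O)[C@H:7]1[C:8](C)=[C:1](OC)[CH:3]=[CH:4]1`, where the cyclopropyl member starts from `COC(=O)[C@@]1(C)C=CC=C1C1CC1`?

As drawn, C8 is the saturated ring carbon. It carries the methyl group and the ester group, which is bound through its carbonyl carbon C6. C8 has two ring neighbours: C7, which bears hydrogen, and C1, which bears the methoxy or the cyclopropyl group. The ester group moves from C8 to C7: C6-C7 forms and C6-C8 breaks. In the same step C8-C1 and C4-C3 rise to double bonds, while C7-C4 and C3-C1 drop to single bonds. The changed group sits on C1, which neither gains nor loses a bond to C6 and stands next to C8, the atom that loses one.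

The forecaster reasoned that the migrating carbonyl carbon would draw electron density toward itself and leave the ring electron-deficient at the transition state. The forecaster argued that a group pushing electron density into the ring should then lower the barrier. The forecaster judged methoxy a strong lone-pair donor and cyclopropyl a much weaker one. The forecaster expected cyclopropyl to help only after rotating into the right alignment. The forecaster also expected methoxy to stabilise the reactant, and that would partly cancel its help. The forecaster concluded that the methoxy member would have the lower barrier, and it guessed the size of the gap.

The level is ωB97M-V/def2-TZVP//B3LYP-D3(BJ)/def2-SVP in the gas phase, the energies are given in electronic energy and a barrier is counted from the reactant at its lowest located minimum, unless something else is named. The blind forecast that the methoxy member would have the lower barrier does not hold: the barrier in electronic energy above the reactant at its lowest located minimum at ωB97M-V/def2-TZVP//B3LYP-D3(BJ)/def2-SVP in the gas phase for the methoxy member, 33.0 kcal/mol, is higher than that for the cyclopropyl member, 31.4 kcal/mol. On the size of the gap, the blind forecast of 2.0 kcal/mol for the gap by which the methoxy member would lie below the other, both barriers taken in electronic energy above the reactant at its lowest located minimum at ωB97M-V/def2-TZVP//B3LYP-D3(BJ)/def2-SVP in the gas phase, came out 3.6 kcal/mol too large. Across the pair, the barrier in electronic energy above the reactant at its lowest located minimum at ωB97M-V/def2-TZVP//B3LYP-D3(BJ)/def2-SVP in the gas phase of the cyclopropyl member lies 1.6 kcal/mol below that of the methoxy member.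

The group on C1 stands next to C8. The bonds to ask about are C6-C8 and then C6-C7. The optimised structure has 1.80 Å for C6-C7 and 1.83 Å for C6-C8 at the transition state of the methoxy member, and its cyclopropyl counterpart has 1.83 Å for C6-C7 and 1.85 Å for C6-C8 at the transition state of the cyclopropyl member. How far each bond has come needs a measure, and the bond orders are of Wiberg's kind, in the IAO basis, at B3LYP-D3(BJ)/def2-SVP. C6-C7 and C6-C8 are about equally far along at the transition state of the methoxy member, and C6-C8 and C6-C7 are about equally far along at the transition state of the cyclopropyl member. On the position along the path, the transition state is central in both members. Between the two members, the two members are about the same in the C6-C8 distance, the mean share of their change in bond order that the two forming and breaking bonds have made and the synchronicity, all at the transition state.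

At the end of the step, the reaction energy in electronic energy between the reactant and the product, each at its lowest located minimum at ωB97M-V/def2-TZVP//B3LYP-D3(BJ)/def2-SVP in the gas phase for the methoxy member, 0.9 kcal/mol, is higher than that for the cyclopropyl member, -1.0 kcal/mol. For the geometry's own level, the barrier in electronic energy above the reactant at its lowest located minimum at B3LYP-D3(BJ)/def2-SVP in the gas phase for the methoxy member, 30.3 kcal/mol, and that for the cyclopropyl member, 29.4 kcal/mol, are about the same.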